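Look first at what sits on the reacting atoms, as drawn. In the first partner, `O=[C:7]=[CH:4]Br`, C4 carries a bromine and a hydrogen and is double-bonded to C7, and C7 carries the carbonyl oxygen. In the second partner, `COC(C)=[C:2]=[O:9]`, C2 is the central carbon of the ketene. It is double-bonded to O9 on one side. On its other side it is double-bonded to a carbon that bears a methoxy group and a methyl group. So the bromine stands right on a reacting atom, while the methoxy and methyl groups stand one atom away from C2.

Now the other side of the arrow, `CO/C(C)=[C:2]1/[C@@H:4](Br)[C:7](=O)[O:9]1`. The molecule drawn there has a four-membered ring with one oxygen in it. Its ring atoms are C2, C4, C7 and O9. C4 keeps its bromine and hydrogen, C7 keeps its carbonyl oxygen, and C2 stays double-bonded to the carbon with the methoxy and methyl groups. Which bonds have to change? The new bonds are C4-C2 and C7-O9. C4-C7 drops to a single bond. C2-O9 drops to a single bond.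

As drawn, from left to right, this step is a [2+2] cycloaddition of two ketenes to a 4-alkylidene beta-lactone (the diketene type).

What would you expect from these structures alone? The forecaster reasoned that the methoxy and methyl groups would push electron density onto C2, and so mistook it for the most nucleophilic centre present, though the central carbon of a ketene is in fact electrophilic. It thought that the bromine would leave C7 electron-poor. The forecaster pictured the first contact between C2 and the C4-C7 fragment. It concluded that C4-C2 would form ahead of C7-O9. It pictured O9 then closing onto C7. That second bond should complete in the same stage with no second barrier, and the whole path should have one stage through one transition state. The forecaster judged the barrier from the pairing of what it took to be a strongly nucleophilic partner with an electrophilic one, and it guessed a figure for it. It reasoned that the first bond would have moved on at the transition state while the second stayed long, and it concluded that the transition state would be central.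

Now to the calculation. The level is B3LYP-D3(BJ)/def2-SVP in the gas phase and the energies are given in electronic energy, unless something else is named; a barrier is counted from the complex of the two partners. Bond orders are Wiberg bond orders in the IAO basis and charges are IAO charges.

How high is the pass? The calculation puts the climb at an 18.7 kcal/mol barrier in electronic energy above the complex of the two partners at B3LYP-D3(BJ)/def2-SVP in the gas phase. Right beside it stands a 20.3 kcal/mol barrier in electronic energy above the complex of the two partners at ωB97M-V/def2-TZVP//B3LYP-D3(BJ)/def2-SVP in the gas phase. For the height, the blind forecast of 18.0 kcal/mol for the barrier in electronic energy above the complex of the two partners at B3LYP-D3(BJ)/def2-SVP in the gas phase was 0.7 kcal/mol too low, which counts as a hit.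

And where on the path does that pass lie? The transition state lies at 25% of the stretch of the path in which the bonds change. The blind forecast that the transition state would be central does not hold: judged by how far the bond changes have come, the transition state is early.

Do the two new bonds change together, or one after the other? Take each of them on its own: C4-C2 reaches half of its change at 28% of the stretch of the path in which the bonds change, and C7-O9 reaches half of its change at 59% of that stretch. Turning to the sequence, the blind forecast that C4-C2 would change before C7-O9 along the path holds: along the path C7-O9 lags behind C4-C2. The forecast that the path would run in one stage holds: the path has a single stage.

Now stop on the way and look at the two bonds that close the ring: at 51% of the stretch of the path in which the bonds change the electronic energy at B3LYP-D3(BJ)/def2-SVP in the gas phase is 7.9 kcal/mol above the complex of the two partners, with C4-C2 at 1.58 Å (bond order 0.88), C7-O9 at 2.02 Å (0.38).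

What is there to look at next? The same two distances, their bond orders, and the energy against the complex of the two partners. Go on along the path: at 99% of that stretch the energy is -22.6 kcal/mol, with C4-C2 at 1.52 Å (bond order 0.98), C7-O9 at 1.40 Å (0.95).

Note that the point at 99% of that stretch is not the path's end: its energy stands 16.9 kcal/mol above the minimum at the product end of the path. The calculation gives a reaction energy of -39.5 kcal/mol in electronic energy between the minima at the two ends of the path at B3LYP-D3(BJ)/def2-SVP in the gas phase.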